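`CO[C@@H]1[C@@H](C=O)[C@H:5]2[N:6]=[N:3][C@@H:9]1[CH:4]=[N:2]2`

Notes on the bridged adduct, starting from the drawing. C5 and C9 are the two bridgeheads. C5 is bonded to N6, to N2 and to the ring carbon that bears the aldehyde group; C9 is bonded to N3, to C4 and to the ring carbon that bears the methoxy group. Three bridges link them: the azo unit of N3 and N6, the imine unit of N2 and C4, and the two-carbon bridge with the methoxy and aldehyde groups.

The step: `CO[C@@H]1[C@@H](C=O)[C@H:5]2[N:6]=[N:3][C@@H:9]1[CH:4]=[N:2]2>>CO[C@@H]1[C@@H](C=O)[CH:5]=[N:2][CH:4]=[CH:9]1.[N:3]#[N:6]`. As drawn, from left to right, this step is a retro-Diels-Alder loss of dinitrogen from the bridged adduct of an azine and an alkene or allene.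

C9-N3 and N6-C5 break, and N3 and N6 leave as dinitrogen. What stays behind is a six-membered ring. In the drawing, C5-N2 rises to a double bond, C9-C4 rises to a double bond, N3-N6 rises to a triple bond, and N2-C4 drops to a single bond.

One would expect a strongly downhill step, since dinitrogen would leave and the remaining ring would gain conjugation. The forecaster reasoned that this driving force would bring the transition state early. It reasoned that a discrete intermediate would not survive on such a steep surface, so the path should run in a single stage. The forecaster expected N6-C5 to loosen before C9-N3. It argued that stretching N6-C5 would build a radical-like centre at C5 that could spread through N2 onto C4. It thought the aldehyde-bearing neighbour of C5 would weaken that bond too. C9-N3 should lag slightly with its less comfortable placing of spin. The forecaster judged that the early transition state would keep the cost of the barrier down.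

Now the path, from the reactant end onward. What follows is electronic energy at B3LYP-D3(BJ)/def2-SVP in the gas phase, with each barrier counted from the minimum at the reactant end of the path, wherever nothing else is named. Bond orders are Wiberg bond orders in the IAO basis.

Where does the transition state lie? 27% of the stretch of the path in which the bonds change lies before the transition state. The two bonds to watch are C9-N3 and N6-C5, and at 27% of the stretch of the path in which the bonds change, the electronic energy at B3LYP-D3(BJ)/def2-SVP in the gas phase is 7.7 kcal/mol above the minimum at the reactant end of the path, with C9-N3 at 1.84 Å (bond order 0.57), N6-C5 at 1.82 Å (0.57). The blind forecast that the transition state would be early holds: judged by how far the bond changes have come at the transition state, 39% on average (under 40% early, over 60% late), the transition state is early; the per cent of the stretch says where it lies on the way, which is another measure.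

Do C9-N3 and N6-C5 change together or one after the other? The blind forecast that N6-C5 would change before C9-N3 along the path does not hold: along the path C9-N3 and N6-C5 change together. As for the shape of the path, the forecast that the path would run in one stage holds: along the path the bonds change in one stage.

How high is the barrier? The calculation gives a barrier of 10.9 kcal/mol above the minimum at the reactant end of the path, in electronic energy at ωB97M-V/def2-TZVP//B3LYP-D3(BJ)/def2-SVP in the gas phase. Beside it stands a barrier of 7.7 kcal/mol above the minimum at the reactant end of the path, in electronic energy at B3LYP-D3(BJ)/def2-SVP in the gas phase. The blind forecast of 27.0 kcal/mol for the barrier in electronic energy above the minimum at the reactant end of the path at B3LYP-D3(BJ)/def2-SVP in the gas phase turned out 19.3 kcal/mol too high.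

Beyond the barrier, watch C9-N3 and N6-C5 again: at 98% of the stretch of the path in which the bonds change, the electronic energy at B3LYP-D3(BJ)/def2-SVP in the gas phase is 20.8 kcal/mol below the minimum at the reactant end of the path, with C9-N3 at 2.50 Å (bond order 0.05), N6-C5 at 2.51 Å (0.05). The path goes on beyond the point at 98% of that stretch: the energy there is still 11.4 kcal/mol above the minimum at the product end of the path. The step has a reaction energy of -32.2 kcal/mol between the minima at the two ends of the path, in electronic energy at B3LYP-D3(BJ)/def2-SVP in the gas phase.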